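Let us stand at the reactant end of the path, where every bond is still as drawn. You have two molecules. One is `[CH:3]#[N+:4][O-:6]`, a chain of three heavy atoms: the carbon C3 carries a hydrogen, the nitrogen N4 a formal positive charge, the oxygen O6 a formal negative charge. The other is `O=C1CCC[CH:8]=[C:5]1F`, a six-membered ring with a ketone group. Next to the carbonyl carbon sits C5, which bears the fluorine, and C5 is joined by a double bond to C8, which bears a hydrogen.

Now look at the product, `O=C1CCC[C@H:8]2[O:6][N:4]=[CH:3][C@@:5]12F`. What has to happen? Two bonds form: C3-C5 is a new bond, and O6-C8 is a new bond. C5-C8 drops to a single bond, and the triple bond drawn between C3 and N4 becomes a double bond. The new ring of the product holds C3, N4, O6, C8 and C5, and it shares the C5-C8 edge with the six-membered ring.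

That leaves you with questions. How many stages does the path have? Where on it does the transition state lie? How high is the top? And where do the two new bonds stand as you walk along?

Two conventions, and then we walk. For this lecture, by bond order is meant the Wiberg bond order in the IAO basis, by charge the IAO charge. Also, energies are given in electronic energy at B3LYP-D3(BJ)/def2-SVP in the gas phase, unless something else is named, and a barrier is counted from the complex of the two partners.

Start close to the beginning of the stretch and look at the two gaps that must close, carbon to carbon and oxygen to carbon: at 4% of the stretch of the path in which the bonds change the electronic energy at B3LYP-D3(BJ)/def2-SVP in the gas phase is 11.4 kcal/mol above the complex of the two partners, with C3-C5 at 2.52 Å (bond order 0.06), O6-C8 at 2.50 Å (0.07).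

How many stages are there? In the calculation, the path runs in one stage. And where is the top? The search for the saddle point shows that the transition state comes at 34% of the stretch of the path in which the bonds change, and there the reacting atoms form a ring of five atoms. As a verdict on its position, judged by how far the bond changes have come, the transition state is early.

Move on past the top and look at the same two gaps again, lengths and bond orders alike: at 49% of the stretch of the path in which the bonds change the electronic energy at B3LYP-D3(BJ)/def2-SVP in the gas phase is 15.3 kcal/mol above the complex of the two partners, with C3-C5 at 1.97 Å (bond order 0.53), O6-C8 at 2.15 Å (0.41).

You can also ask each new bond for its own midpoint. For the carbon-carbon bond, C3-C5 is half changed at 46% of the stretch of the path in which the bonds change. For the oxygen-carbon bond, O6-C8 is half changed at 53% of that stretch.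

One question is left: how high is the top? The path we have walked has a barrier of 18.8 kcal/mol in electronic energy above the complex of the two partners at B3LYP-D3(BJ)/def2-SVP in the gas phase. On the same geometries, the second method yields a barrier of 20.3 kcal/mol in electronic energy above the complex of the two partners at ωB97M-V/def2-TZVP//B3LYP-D3(BJ)/def2-SVP in the gas phase.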